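`[H]/[N:3]=[CH:7]/[C:2](=C)[C:1](N)=O`

I start with the ring. At the saddle point the reacting atoms C1, C2, C7 and N3 form a ring of four atoms. I write the step out: `[H]/[N:3]=[CH:7]/[C:2](=C)[C:1](N)=O>>C=[C:2]=[CH:7][NH:3][C:1](N)=O`.

Now the reactant, `[H]/[N:3]=[CH:7]/[C:2](=C)[C:1](N)=O`. C2 carries three things: a terminal methylene group by a double bond, the amide carbon C1, and the imine carbon C7. C7 is doubly bonded to N3, and N3 bears a hydrogen. C1 is the carbonyl carbon of a primary amide.

Now the product, `C=[C:2]=[CH:7][NH:3][C:1](N)=O`. C1 sits on N3. C2 has only two neighbours, the methylene carbon and C7, and is doubly bonded to each. The amide group has moved across the C2-C7-N3 chain from one end to the other.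

I list the changes. C1-N3 forms. C1-C2 breaks. C2-C7 rises to a double bond. C7-N3 drops to a single bond. One bond made, one bond lost, two bonds changed in order, and the four atoms involved are exactly the ring I began with. The hydrogen stays on N3 throughout. The methylene double bond to C2 is drawn the same on both sides.

The saddle point and the minima on both sides of it were optimised at B3LYP-D3(BJ)/def2-SVP. The other two levels are single points on those geometries.

What is open? How high is the barrier for this migration? How does the number differ when I go from the geometry's own level to each of the other two? What does the reaction energy look like at each?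

I need a convention before any energy: unless something else is named, an energy here is an electronic energy at B3LYP-D3(BJ)/def2-SVP in the gas phase, and a barrier is counted from the minimum at the reactant end of the path.

Shifts come before the values. I take M06-2X as my opening case: in electronic energy in the gas phase, the change from B3LYP-D3(BJ)/def2-SVP to M06-2X/def2-TZVP//B3LYP-D3(BJ)/def2-SVP moves the barrier, counted from the minimum at the reactant end of the path, by 0.6 kcal/mol, which counts as about the same. Next ωB97M-V: in electronic energy in the gas phase, the change from B3LYP-D3(BJ)/def2-SVP to ωB97M-V/def2-TZVP//B3LYP-D3(BJ)/def2-SVP moves the barrier, counted from the minimum at the reactant end of the path, by 0.2 kcal/mol, which counts as about the same.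

Now the values, in the same sequence of levels: the barrier in electronic energy above the minimum at the reactant end of the path in the gas phase, always with the saddle point and the minima on both sides as optimised at B3LYP-D3(BJ)/def2-SVP, comes to 71.8 kcal/mol at B3LYP-D3(BJ)/def2-SVP, 72.5 kcal/mol at M06-2X/def2-TZVP and 72.0 kcal/mol at ωB97M-V/def2-TZVP.

I turn to the two ends of the path. At the geometry's own level the calculation gives a 14.1 kcal/mol reaction energy in electronic energy between the minima at the two ends of the path at B3LYP-D3(BJ)/def2-SVP in the gas phase. The next single point yields a 12.4 kcal/mol reaction energy in electronic energy between the minima at the two ends of the path at M06-2X/def2-TZVP//B3LYP-D3(BJ)/def2-SVP in the gas phase. The remaining one comes out as a 14.6 kcal/mol reaction energy in electronic energy between the minima at the two ends of the path at ωB97M-V/def2-TZVP//B3LYP-D3(BJ)/def2-SVP in the gas phase.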